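Which bonds have to be made and broken when this molecule gives up dihydrogen, as in `Fc1c(F)c(F)c([C@@H:3]2O[CH2:9][CH:7]=[CH:6]2)c(F)c1F>>Fc1c(F)c(F)c(-[c:3]2o[cH:9][cH:7][cH:6]2)c(F)c1F.[H][H]`?

H3-H9 is the one bond to make, and H3-C3 and C9-H9 are the two to break. The step drawn here, read from left to right, is a loss of dihydrogen from a five-membered ring (a 1,4-elimination across the ring).

Let us take the two sides in turn. The left side holds a single molecule, `Fc1c(F)c(F)c([C@H]2C=CCO2)c(F)c1F`, a dihydrofuran ring carrying a pentafluorophenyl group. The right side holds two molecules: `Fc1c(F)c(F)c(-c2ccco2)c(F)c1F`, a furan carrying a pentafluorophenyl group, and `[H][H]`, dihydrogen.

Now look at the two carbons that give up a hydrogen, with the ring oxygen standing between them. C3 bears the pentafluorophenyl group, and H3 is the sole hydrogen on this carbon. As drawn, C3 is a stereocentre in the reactant, and the product has no stereocentre. C9 is a methylene carbon of the ring, and H9 is one of its two hydrogens. The five fluorine atoms occupy every position of the benzene ring apart from the one bonded to C3.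

The remaining changes lie in the ring of the reactant, where C6-C7 is the one double bond. Written with localised double bonds, the furan ring of the product shows this bond changed: C6-C7 drops to a single bond. C3-C6 rises to a double bond, and C7-C9 rises to a double bond.

In this class one molecule becomes two; both reaction energies are taken between the separate, relaxed molecules of the two sides, the reactant side's energy being taken off the product side's; the level is B3LYP-D3(BJ)/def2-SVP in the gas phase, for geometries and harmonic frequencies too. This step's reaction energy is 10.3 kcal/mol in electronic energy and 2.4 kcal/mol with zero-point energy: a correction of -7.9 kcal/mol. Zero-point energy is what vibrations hold even at absolute zero; one molecule ends as two, so some vibrations have turned into free motion, and the product side holds less zero-point energy. Across all classes, over 8,144 computed steps in which one molecule becomes two (none larger than 24 non-hydrogen atoms), the correction has a median of -3.8 kcal/mol, and four in five lie between -5.0 kcal/mol and -2.4 kcal/mol; a step of an unknown class can go by this: take 3.8 kcal/mol off its electronic reaction energy, give or take 1.4 kcal/mol. Within the class, over 210 counted steps, the correction has its median at -7.7 kcal/mol; -8.9 kcal/mol to -7.6 kcal/mol holds four of five; this step lies inside that range. The finer rule puts the reaction energy with zero-point energy of a further step of the class at its electronic reaction energy less 7.7 kcal/mol, margin 1.2 kcal/mol, that range's farthest reach from its median; what the margin covers is the correction's spread, not the error of a reaction energy. This step by the coarser rule: 6.5 kcal/mol, against 2.4 kcal/mol from the calculation, a gap of 4.1 kcal/mol, outside that rule's margin of 1.4 kcal/mol. With the class known, 10.3 kcal/mol less 7.7 kcal/mol comes to 2.6 kcal/mol, which leaves 0.2 kcal/mol to the computed 2.4 kcal/mol, inside the class's margin of 1.2 kcal/mol; on this step the class's rule is the closer of the two.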